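`CC[c:9]1o[cH:6][cH:1][cH:8]1.C[N:7]=[O:5]`

In the ring of six reacting atoms C9, C8, C1, C6, O5 and N7, which bonds change in this step, and what correction separates its two reaction energies? The step as drawn is `CC[c:9]1o[cH:6][cH:1][cH:8]1.C[N:7]=[O:5]>>CC[C@@:9]12O[C@@H:6]([CH:1]=[CH:8]1)[O:5][N:7]2C`. As drawn, from left to right, this step is a hetero-Diels-Alder reaction of a diene with a heterodienophile.

The diene is a furan, a five-membered ring of one oxygen and four carbons, with C9 and C6 at the two ends of the diene. C9 carries an ethyl group and C6 a hydrogen. The heterodienophile is a nitroso compound, with a methyl group on N7 and a double bond from N7 to O5; O5 carries nothing further. The product is one bridged bicyclic molecule. Two bonds are new on the product side: C9-N7 forms between the ethyl-bearing carbon and the methyl-bearing nitrogen, and C6-O5 forms between the hydrogen-bearing carbon and the oxygen. No bond between two atoms is gone on the product side. C9-C8 drops to a single bond, C1-C6 drops to a single bond, C8-C1 rises to a double bond and N7-O5 drops to a single bond. C9 and C6 are now the bridgeheads, and three bridges join them: the furan's oxygen, the pair C8 and C1, and the pair N7 and O5. Both bridgeheads are stereocentres as drawn.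

In this class two molecules become one; the two reaction energies told here are taken between the separate, relaxed molecules of the two sides, as the product side's energy less the reactant side's; the level is B3LYP-D3(BJ)/def2-SVP in the gas phase, for geometries and harmonic frequencies too. The correction of this step is +3.8 kcal/mol: its reaction energy is -3.8 kcal/mol in electronic energy and 0.0 kcal/mol with zero-point energy. The correction is a change in zero-point energy, the energy that every vibration keeps even at absolute zero: two molecules end as one, so free motion has turned into further vibrations, and the product side holds more zero-point energy. Over all 22,029 computed steps in which two molecules become one, whatever their class, none larger than 28 non-hydrogen atoms, around a median of +4.5 kcal/mol, four in five of the corrections lie from +3.4 kcal/mol to +5.6 kcal/mol; for a step whose class is not counted, that gives: electronic reaction energy plus 4.5 kcal/mol, margin 1.1 kcal/mol. That margin comes from the classes counted, most of them cycloadditions, and holds less often outside them. Within the class, over 648 counted steps, the correction has its median at +5.0 kcal/mol; +3.4 kcal/mol to +5.7 kcal/mol holds four of five; the step told here stands inside that range. The reaction energy with zero-point energy of a further step of this class is estimated by its electronic reaction energy plus 5.0 kcal/mol, the margin being 1.6 kcal/mol, as far as that range reaches from the median; a margin here is on the correction alone, not on the reaction energy's own accuracy. For this step the count of molecules alone leads to 0.7 kcal/mol, the calculation to 0.0 kcal/mol: a gap of 0.7 kcal/mol, inside the count's margin of 1.1 kcal/mol. With the class's median instead, -3.8 kcal/mol plus 5.0 kcal/mol makes 1.2 kcal/mol, 1.2 kcal/mol away from the computed 0.0 kcal/mol, inside the class's margin of 1.6 kcal/mol; on this step the rule by the count of molecules is the closer of the two.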